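`[N-:7]=[N+:2]=[O:8].C/[CH:1]=[CH:9]\CC#N>>C[C@@H:1]1[N:7]=[N:2][O:8][C@@H:9]1CC#N`

`[N-:7]=[N+:2]=[O:8].CCC(=O)/[CH:9]=[CH:1]\C>>CCC(=O)[C@@H:9]1[O:8][N:2]=[N:7][C@@H:1]1C`

Read from left to right, both reactions drawn here are of one class: each is a 1,3-dipolar cycloaddition of nitrous oxide to an alkene.

Nitrous oxide is the partner in both the cyanomethyl member and the propanoyl member: an open chain of three atoms, N7, N2 and O8, with N2 in the middle, a formal positive charge on N2 and a formal negative charge on N7. The two alkenes share one end of the double bond C9-C1: C1 carries a methyl group in both, and the two substituents on that double bond stand cis as drawn. Two bonds form, O8-C9 and N7-C1. The double bonds O8-N2 and C9-C1 each drop to a single bond, and no bond is drawn as breaking outright. The one group that is changed stands on C9, an atom that gains a bond. In the cyanomethyl member it is a methylene carbon bearing a cyano group; in the propanoyl member it is a ketone carbonyl whose carbon is bonded to C9 and carries an ethyl group. Each product is a ring of five atoms, running C1, N7, N2, O8, C9, with a double bond between N7 and N2, the methyl group on C1 and the changed group on C9. C1 and C9 are stereocentres as drawn in both products.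

All barriers here are electronic energies in the gas phase; one set of geometries, from B3LYP-D3(BJ)/def2-SVP, serves both levels; gaps of 1.0 kcal/mol or less are left uncalled; for either member a barrier is the height above the separated molecules. The cyanomethyl member's barrier stands at 23.3 kcal/mol and the propanoyl member's at 24.5 kcal/mol at B3LYP-D3(BJ)/def2-SVP: the two lie 1.2 kcal/mol apart, and the cyanomethyl member has the lower barrier. At ωB97M-V/def2-TZVP the barrier is 28.6 kcal/mol for the cyanomethyl member and 29.4 kcal/mol for the propanoyl member: 0.8 kcal/mol apart, and so too close to call. Set against B3LYP-D3(BJ)/def2-SVP, ωB97M-V/def2-TZVP moves the cyanomethyl member's barrier by +5.3 kcal/mol and the propanoyl member's by +4.9 kcal/mol; with its sign, as the propanoyl member's barrier less the cyanomethyl member's, the gap reads +1.2 kcal/mol and then +0.8 kcal/mol: a move of 0.4 kcal/mol. Over 214 counted pairs, made of 201 reactions of this class, by size, the median move is 5.4 kcal/mol for a barrier and 0.4 kcal/mol for a gap, and eight gaps of ten move by 0.9 kcal/mol or less; the order that is called at B3LYP-D3(BJ)/def2-SVP, in 120 pairs, stands at ωB97M-V/def2-TZVP in 100, is turned round in none and is too close to call in 20; this pair is among those counted. As for a further pair of this class, the gap at B3LYP-D3(BJ)/def2-SVP carries over to ωB97M-V/def2-TZVP as it is, within 0.9 kcal/mol in eight cases of ten; a barrier by itself moves by 5.4 kcal/mol in the median, at least twice as far as a gap (0.4 kcal/mol); how true either level is lies outside these numbers. Worked on this pair: a move of 0.4 kcal/mol, within the allowance of 0.9 kcal/mol; the pair's order, called at B3LYP-D3(BJ)/def2-SVP, comes too close to call at ωB97M-V/def2-TZVP.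

How often such an estimate holds was counted on some computed cases of the class; for further cases it may hold less often.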